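In `C[C:5](OC[CH:3](C)O)=[O:8]>>C[C:5]1([OH:8])OC[C:3]1(C)O`, C3-C5 and O8-H3 have to be made and C3-H3 has to be broken. By its class are meant the steps of two public data sets, computed anew, that share its pattern of bonds formed, broken and changed in order between the same elements. The starting material is a hydroxypropyl acetate: an ester oxygen at one end of a three-carbon chain and a secondary alcohol on the middle carbon. C5 is the carbonyl carbon of the acetyl part: it carries a methyl group, the double bond to O8 and the ester oxygen. From the ester oxygen a methylene group leads to C3, the carbon of the secondary alcohol. C3 bears a methyl group, a hydroxyl group, that methylene group and H3, its one hydrogen. The two reacting carbons already stand in the same molecule, linked through the ester oxygen and the methylene group. The drawing holds one molecule on each side, with the same atoms in both, and no acid, base or other reagent. H3 moves from C3 to O8, and C3 takes up its new bond to C5 in the same step. C5-O8 drops to a single bond. The hydroxyl group on C3 stays as it is, and the ester oxygen keeps both of its bonds. At the saddle point C3, C5, O8 and H3 form a ring of four atoms. The product `C[C:3]1(O)CO[C:5]1(C)[OH:8]` is an oxetane: its new ring holds four atoms, C5, the former ester oxygen, the methylene carbon and C3. C5 and C3 now each bear a methyl group and a hydroxyl group, the one on C5 being O8-H3. Gas phase, electronic energies, barriers from the minimum at the reactant end of the path; the geometries come from B3LYP-D3(BJ)/def2-SVP. Between B3LYP/def2-SVP and B3LYP-D3(BJ)/def2-SVP this step's barrier moves by -1.4 kcal/mol: from 93.9 kcal/mol to 92.5 kcal/mol. Among the 95 steps of its class computed alike the median move is -0.5 kcal/mol; between -1.4 kcal/mol and 0.0 kcal/mol lie eight of ten: this step lies at the lower edge of that span. The class's median move, -0.5 kcal/mol, is small: what counts on a next step of this class computed alike is the allowance: the barrier at B3LYP/def2-SVP with the median added came within 0.9 kcal/mol of the barrier at B3LYP-D3(BJ)/def2-SVP in eight of ten or more of these steps. For this step too the sum came within the allowance: 93.4 kcal/mol, 0.9 kcal/mol from its barrier at B3LYP-D3(BJ)/def2-SVP; with nothing added the two barriers lie 1.4 kcal/mol apart; this step is itself among the 95 steps counted.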